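What does the barrier of the step `C/[CH:4]=[CH:6]/[CH:9]=[CH2:1].O=[N+]([O-])[C:7]#[C:2]C(F)(F)F>>C[C@@H:4]1[CH:6]=[CH:9][CH2:1][C:7]([N+](=O)[O-])=[C:2]1C(F)(F)F` amount to, and which number deserves that name? C7 carries the nitro group, C2 carries the trifluoromethyl group, and a triple bond joins these two atoms. C4 carries the methyl group, C1 is a methylene end, and C6 and C9 between them carry only hydrogen. The bonds C1-C7 and C4-C2 form, and the product holds a six-membered ring. C6-C4 and C1-C9 drop to single bonds and C7-C2 drops to a double bond, while C9-C6 rises to a double bond. The step drawn here, read from left to right, is a Diels-Alder reaction with an alkyne as the dienophile.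

From these structures the forecaster reasoned that the nitro group and the trifluoromethyl group should leave the alkyne with a very low empty orbital. It reasoned that the methyl group on the diene would act as a weak donor, and that this match should bring the barrier below that of an unsubstituted pair. It expected the bending of the linear alkyne to cost some energy. The forecaster expected repulsion between the trifluoromethyl group and the methyl group to raise the barrier as well. The forecaster expected the step to release energy, and more of it than an alkene would, since the alkyne would give up a weaker second pi bond. It thought that the cost of the new ring and the lost conjugation of the diene should temper this slightly.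

For all that comes next, unless something else is named, an energy here is an electronic energy at ωB97M-V/def2-TZVP on geometries from B3LYP-D3(BJ)/def2-SVP in the gas phase and a barrier is counted from the separated molecules. The calculation places the saddle point at a barrier of 8.5 kcal/mol above the separated molecules, in electronic energy at ωB97M-V/def2-TZVP//B3LYP-D3(BJ)/def2-SVP in the gas phase. The blind forecast of 16.0 kcal/mol for the barrier in electronic energy above the separated molecules at ωB97M-V/def2-TZVP//B3LYP-D3(BJ)/def2-SVP in the gas phase came out 7.5 kcal/mol too high.

Zero-point energy comes next, with a barrier of 9.8 kcal/mol above the separated molecules, in electronic energy with zero-point energy at ωB97M-V/def2-TZVP//B3LYP-D3(BJ)/def2-SVP in the gas phase. The following kind of energy brings a barrier of 9.3 kcal/mol above the separated molecules, in enthalpy at ωB97M-V/def2-TZVP//B3LYP-D3(BJ)/def2-SVP in the gas phase. Free energy then gives a barrier of 24.0 kcal/mol above the separated molecules, in free energy (harmonic, 1 atm) at ωB97M-V/def2-TZVP//B3LYP-D3(BJ)/def2-SVP in the gas phase. The treatment of low modes yields a barrier of 24.1 kcal/mol above the separated molecules, in free energy (low modes after Grimme, 1 atm) at ωB97M-V/def2-TZVP//B3LYP-D3(BJ)/def2-SVP in the gas phase.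

The standard state of a dissolved species is a fixed molar concentration, the reference at which its free energy is counted, and a gas-phase figure takes a fixed pressure as its reference. On the molar reference the calculation has a barrier of 22.2 kcal/mol above the separated molecules, in free energy (low modes after Grimme, 1 M) at ωB97M-V/def2-TZVP//B3LYP-D3(BJ)/def2-SVP in the gas phase. The harmonic counterpart is a barrier of 22.1 kcal/mol above the separated molecules, in free energy (harmonic, 1 M) at ωB97M-V/def2-TZVP//B3LYP-D3(BJ)/def2-SVP in the gas phase.

So far each count began at the separated molecules. The second starting point is the complex that the two molecules form. From that minimum the saddle point stands at a barrier of 11.5 kcal/mol above the complex of the two partners, in electronic energy at ωB97M-V/def2-TZVP//B3LYP-D3(BJ)/def2-SVP in the gas phase. The free-energy counterpart is a barrier of 13.7 kcal/mol above the complex of the two partners, in free energy (low modes after Grimme, 1 atm) at ωB97M-V/def2-TZVP//B3LYP-D3(BJ)/def2-SVP in the gas phase. Counted from the complex of the two partners the barrier in electronic energy at B3LYP-D3(BJ)/def2-SVP in the gas phase is 5.2 kcal/mol higher than counted from the separated molecules. The depth of the complex is no sharp number here: in a double-zeta basis close partners borrow each other's basis functions, and that lowers both the complex and the transition state by a few kcal/mol against the separated molecules.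

The step leads to a reaction energy of -81.7 kcal/mol between the minima at the two ends of the path, in electronic energy at ωB97M-V/def2-TZVP//B3LYP-D3(BJ)/def2-SVP in the gas phase. The smaller basis has a reaction energy of -79.5 kcal/mol between the minima at the two ends of the path, in electronic energy at B3LYP-D3(BJ)/def2-SVP in the gas phase. The step also carries a reaction energy of -84.7 kcal/mol between the separate, relaxed molecules of the two sides, in electronic energy at ωB97M-V/def2-TZVP//B3LYP-D3(BJ)/def2-SVP in the gas phase. The blind forecast of -45.0 kcal/mol for the reaction energy in electronic energy between the separate, relaxed molecules of the two sides at ωB97M-V/def2-TZVP//B3LYP-D3(BJ)/def2-SVP in the gas phase came out 39.7 kcal/mol too high.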